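Which bonds have to be made and broken between the labelled atoms in `C=N[N+:6]([C:4](=[CH2:5])[CH2-:1])=[CH2:8]>>C=N[N:6]=[CH2:8].[CH2:5]=[C:4]=[CH2:1]`, and where does the barrier of this step stand among its like? The class of this step gathers steps that start from one molecule, drawn from a public data set and recomputed alike, in each of which, as here, a carbon-nitrogen bond breaks and a carbon-carbon single bond becomes a double bond. In the steps of one class the same bonds change and the same ones share an atom; the members have at most 10 non-hydrogen atoms.

N6-C4 has to break and C1-C4 rises to a double bond; the step makes no bond between atoms that were unbonded. The reactant is neutral overall and carries two formal charges: a positive one on N6 and a negative one on C1, a methylene end. N6 has three neighbours: C4 by a single bond, the methylene carbon C8 by a double bond, and a second nitrogen, which is itself doubly bonded to a methylene group. C4 also has three neighbours: N6, C1, and the methylene carbon C5, joined to it by a double bond. The negative carbon C1 and the positive nitrogen N6 are both attached to C4. With N6-C4 gone, the reactant has become two neutral molecules. One is allene, `[CH2:5]=[C:4]=[CH2:1]`, whose central atom C4 now bears two double bonds, to C1 and C5. The other is `C=N[N:6]=[CH2:8]`, in which N6 carries no charge and bears two neighbours, C8 and the second nitrogen.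

On geometries from B3LYP-D3(BJ)/def2-SVP throughout: electronic energies in the gas phase, with barriers from the minimum at the reactant end of the path. -0.6 kcal/mol: by so much this step's barrier moves from M06-2X/def2-TZVP, 4.3 kcal/mol, to ωB97M-V/def2-TZVP, 3.7 kcal/mol. Over 87 steps of the class, computed alike, that change has a median of -0.9 kcal/mol; its middle eight tenths run from -1.5 kcal/mol to -0.3 kcal/mol: this step lies inside that span. For a next step of this class computed alike: add the class's median to the barrier at M06-2X/def2-TZVP and allow for 0.6 kcal/mol: in eight of ten or more of these steps the sum lay that near the barrier at ωB97M-V/def2-TZVP. On this step itself the barrier at M06-2X/def2-TZVP lies 0.6 kcal/mol from the one at ωB97M-V/def2-TZVP; the median added brings it to 3.4 kcal/mol, 0.3 kcal/mol away: within the allowance. This step belongs to the 87 steps counted.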